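Look at the two bonds that have to change in `C[C:5](=[O:1])[SiH2:8]c1ccc(Cl)cc1>>C[C:5][O:1][SiH2:8]c1ccc(Cl)cc1`: Si8-O1 forms and Si8-C5 breaks. C5-O1 drops to a single bond in the same step. What stays where it is? The methyl group on C5 stays, and so do the two hydrogens and the chlorinated benzene ring on Si8. On the right-hand side, O1 stands between C5 and Si8, and C5 carries only the methyl group and O1.

As drawn, from left to right, this step is a 1,2-shift of silicon from carbon to oxygen in an acylsilane.

Now, you want to know how high this step is. But what do you mean by "the barrier"? One saddle point can be quoted as several numbers, all of them correct. So let us put the questions plainly. From where is the count taken? What becomes of the number when you keep the geometries and change the level of theory? And what does a continuum medium do to it?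

We need a convention before any number. What follows is electronic energy at ωB97M-V/def2-TZVP on geometries from B3LYP-D3(BJ)/def2-SVP in the gas phase wherever nothing else is named, with each barrier counted from the reactant at its lowest located minimum. On that footing, the calculation gives the step a 27.1 kcal/mol barrier in electronic energy above the reactant at its lowest located minimum at ωB97M-V/def2-TZVP//B3LYP-D3(BJ)/def2-SVP in the gas phase.

Where does the count start? The minimum at the reactant end of the path is a starting point of its own, and from there you read a 27.1 kcal/mol barrier in electronic energy above the minimum at the reactant end of the path at ωB97M-V/def2-TZVP//B3LYP-D3(BJ)/def2-SVP in the gas phase.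

Now for the level of theory. Hold the structures still and let the energy alone be evaluated anew. On the geometries optimised at B3LYP-D3(BJ)/def2-SVP, the saddle point's and those of the minima on both sides, the barrier in electronic energy above the reactant at its lowest located minimum in the gas phase comes to 34.8 kcal/mol at B3LYP-D3(BJ)/def2-SVP, 34.4 kcal/mol at PBE0-D3(BJ)/def2-SVP, 34.6 kcal/mol at ωB97X-D/6-311+G(d,p), 34.6 kcal/mol at ωB97X-D/def2-SVP and 27.1 kcal/mol at ωB97M-V/def2-TZVP. You can also take each of the others in turn against the level that made the geometries. Set against B3LYP-D3(BJ)/def2-SVP, PBE0-D3(BJ)/def2-SVP//B3LYP-D3(BJ)/def2-SVP moves the barrier, counted from the reactant at its lowest located minimum, by 0.4 kcal/mol, which counts as about the same, both in electronic energy in the gas phase. Next, set against B3LYP-D3(BJ)/def2-SVP, ωB97X-D/6-311+G(d,p)//B3LYP-D3(BJ)/def2-SVP moves the barrier, counted from the reactant at its lowest located minimum, by 0.2 kcal/mol, which counts as about the same, both in electronic energy in the gas phase. Then, set against B3LYP-D3(BJ)/def2-SVP, ωB97X-D/def2-SVP//B3LYP-D3(BJ)/def2-SVP moves the barrier, counted from the reactant at its lowest located minimum, by 0.2 kcal/mol, which counts as about the same, both in electronic energy in the gas phase.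

What about the medium? Three continuum models come in now, one at a time. Going from the gas phase to the SMD (solvation model based on density) continuum model of acetonitrile at B3LYP-D3(BJ)/def2-SVP, in electronic energy, moves the barrier, counted from the reactant at its lowest located minimum, by 0.8 kcal/mol, which counts as about the same. Next, going from the gas phase to a conductor-like polarizable continuum model of toluene at B3LYP-D3(BJ)/def2-SVP, in electronic energy, moves the barrier, counted from the reactant at its lowest located minimum, by 0.5 kcal/mol, which counts as about the same. And finally, going from the gas phase to the SMD (solvation model based on density) continuum model of toluene at B3LYP-D3(BJ)/def2-SVP, in electronic energy, moves the barrier, counted from the reactant at its lowest located minimum, by 0.6 kcal/mol, which counts as about the same.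

And where does the step lead? It ends at the structure with O1 between C5 and Si8. The step has a reaction energy of 25.9 kcal/mol in electronic energy between the minima at the two ends of the path at ωB97M-V/def2-TZVP//B3LYP-D3(BJ)/def2-SVP in the gas phase. The path has a reaction energy of 32.7 kcal/mol in electronic energy between the minima at the two ends of the path at B3LYP-D3(BJ)/def2-SVP in the gas phase.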